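Start with the neighbours of the moving bond, in `[cH:3]1cc(cc[c:2]1-[c:4]1c([c:1]([c:9]1-[c:8]1[cH:7]cc(c[c:6]1OC)OC)=O)=O)OC`, molecule A, where C9-C8 is the moving part, and in `c1cc(ccc1)-c1[c:14]([c:13](-[c:10]2[cH:17]ccc[c:15]2[O:11]C)[c:12](n(n1)CCO)=[O:16])-c1ccccc1`, molecule B, where C10-C13 is the moving part. Both axes share one layout: one end sits in a benzene ring with a methoxy group on one flank and a ring carbon carrying hydrogen on the other, and the opposite end sits in a ring with a carbonyl carbon on one flank and an aryl-bearing carbon on the other. What differs at the axis is that carbonyl ring. In molecule A, C9 belongs to a four-membered ring holding two carbonyl groups side by side. In molecule B, C13 belongs to a six-membered ring with two adjacent nitrogens and a single carbonyl group. Behind both geometries and energies stands the neural network potential OrbMol v2. Take the four-membered case first and read its flanks off the drawing. Next to the axis of molecule A, C6 bears a methoxy group, C7 bears a hydrogen, C4 bears an aryl ring and C1 bears a carbonyl oxygen. The step, each time, is a turn about the bond linking two aromatic rings, through the plane. In the flat form of molecule A C4 lines up with C7, and C1 with C6. Numbers mean gas-phase electronic energy, measured from the starting form. The turn costs a 5.5 kcal/mol barrier for molecule A. One starting conformer of each molecule was followed. The angle between the two ring planes of molecule A reads 16° at the saddle, against about 45° before the turn and about 45° after the turn. Now look along the edge of the four-membered ring: C2 opens a benzene ring with a methoxy group opposite it, H3 sits on the ring carbon beside C2, and H7 sits on C7. Where C4 of molecule A passes C7, H3···H7 closes to 2.17 Å in the transition state. The group joined through C2-C4 of molecule A turns as well. End minus start of molecule A comes to 0.1 kcal/mol, and the two count as level. The potential stands in for ωB97M-V with def2-TZVPD. On to the six-membered case, where the carbonyl oxygen is O16 and the methoxy oxygen is O11, joined to C15 and carrying a methyl group. Around C10-C13 of molecule B, C17 bears a hydrogen, C15 bears a methoxy group, C12 bears a carbonyl oxygen and C14 bears an aryl ring. At the saddle point C15 of molecule B faces C12 and C17 faces C14. Going over the top here takes a 25.0 kcal/mol barrier for molecule B. The angle between the two ring planes of molecule B moves from about 70° through 10° at the transition state to about 60°. Keep an eye on the two labelled oxygens, one on each ring, as the rings swing past each other. Where C15 of molecule B passes C12, the nearest approach is O11···O16 at 2.52 Å. A turn about O11-C15 of molecule B comes with the motion. Each molecule has one computed transition state here, and others may exist. The end of molecule B lies at 0.1 kcal/mol against the start, which counts as level. Molecule A passes over a barrier 19.5 kcal/mol lower than that of molecule B. Before reading that gap as a pure axis story, check the outer groups: molecule A carries another methoxy group on the ring of C8, while molecule B carries a hydroxyethyl chain on the nitrogen beside C12 and phenyl rings on two of its ring carbons. These molecules differ in more than the groups next to the axis.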